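Let us stand at the reactant end of the path and simply look at what is bonded to what. The reactant is `[H]/N=[C:8](/N)[C:5](=C=C)/[C-:9]=[O+:4]\[H]`. You see a central carbon, C5, that carries three things: the cumulated chain of carbons, the amidine carbon C8 with its two nitrogens, and the carbon C9. C9 is drawn with a negative formal charge and is doubly bonded to O4, which bears a hydrogen and a positive formal charge.

Now look at the product, `[H]/N=[C:8](/N)[C:9]([OH:4])=[C:5]=C=C`. Where is the amidine carbon now? It sits on C9. So the whole amidine group has moved from one carbon to its neighbour. Read the changes off the two drawings. C9-C8 forms. C8-C5 breaks. C9-O4 drops to a single bond, and O4 ends as a plain hydroxyl oxygen. C9-C5 rises to a double bond, and with it the cumulated chain is extended by one carbon. The formal charges are gone in the product.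

Which atoms take part at the saddle point? C8, C5 and C9, and they form a ring of three atoms there: the migrating carbon bridges the two carbons between which it travels.

That leaves you with three questions. Where on the path does the transition state lie? How high is it? And does C8 let go of C5 and then bind C9, or do the two events share the path?

Two conventions are needed for this walk. On the bonds, bond orders are Wiberg bond orders in the IAO basis. On the energies, what follows is electronic energy at B3LYP-D3(BJ)/def2-SVP in the gas phase wherever nothing else is named, with each barrier counted from the minimum at the reactant end of the path.

Walk forward now and keep your eye on C8 and its two partners. Stop at the top of the profile, and compare the two distances from C8: at 45% of the stretch of the path in which the bonds change the electronic energy at B3LYP-D3(BJ)/def2-SVP in the gas phase is 32.7 kcal/mol above the minimum at the reactant end of the path, with C9-C8 at 1.86 Å (bond order 0.43), C8-C5 at 1.76 Å (0.53). How high is that as a barrier? The calculation gives a barrier of 32.7 kcal/mol in electronic energy above the minimum at the reactant end of the path at B3LYP-D3(BJ)/def2-SVP in the gas phase. A single-point energy on the same geometries yields a barrier of 36.0 kcal/mol in electronic energy above the minimum at the reactant end of the path at ωB97M-V/def2-TZVP//B3LYP-D3(BJ)/def2-SVP in the gas phase.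

Next, go on toward the product end and ask the same thing of the same two contacts. What holds C8 there, and where does the energy stand relative to the start? The answer from the computed path is that at 97% of the stretch of the path in which the bonds change the electronic energy at B3LYP-D3(BJ)/def2-SVP in the gas phase is 8.8 kcal/mol below the minimum at the reactant end of the path, with C9-C8 at 1.53 Å (bond order 0.92), C8-C5 at 2.19 Å (0.05).

One question is still open, the one about sequence. Is there a stretch in which C8 belongs to neither carbon, or to both? Followed over the whole stretch, along the path C8-C5 and C9-C8 change together.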